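In `F[C:7]1=[CH:1][CH2:3][CH2:13][CH:6]=[CH:8]1.[CH:12]#[CH:5]>>F[c:7]1[cH:1][cH:3][cH:13][cH:6][cH:8]1.[CH2:12]=[CH2:5]`, the bonds to be made are H3-C12 and H13-C5, and those to be broken are H3-C3 and C13-H13. The step drawn here, read from left to right, is a transfer of two hydrogens from a cyclohexadiene to an alkyne, drawn as one step. The cyclohexadiene `F[C:7]1=[CH:1][CH2:3][CH2:13][CH:6]=[CH:8]1` is a six-membered carbon ring with fluorine on C7; C7 carries a double bond to C1, and C6 carries a double bond to C8. C3 and C13 are neighbouring methylene carbons, joined to C1 and C6 respectively: C3 bears H3 and one further hydrogen, and C13 bears H13 and one further hydrogen. The alkyne `[CH:12]#[CH:5]` is ethyne, with one hydrogen on each of C12 and C5. The ring of `F[c:7]1[cH:1][cH:3][cH:13][cH:6][cH:8]1` is a benzene ring, in which C3-C13 gains double-bond character and C3 and C13 each bear one hydrogen. In the ethene `[CH2:12]=[CH2:5]`, C12 bears the former H3, C5 bears the former H13, and C12-C5 drops to a double bond. The class here is one where two molecules meet at the saddle point; the barriers stand above the separated molecules, and B3LYP-D3(BJ)/def2-SVP supplied energies, geometries and harmonic frequencies, for ideal gases at 298.15 K, 1 atm each. Zero-point energy, thermal enthalpy and entropy all change on the way up; the first two changes, and minus the temperature times the third, make the electronic barrier a free energy of activation. This step's barrier goes from 22.7 kcal/mol in electronic energy to 29.9 kcal/mol in free energy: by +7.2 kcal/mol. Two molecules become one unit at the saddle point, so free motion turns into vibration: the entropy term alone comes to +10.8 kcal/mol. Over 46 counted steps of the class: a median correction of +7.6 kcal/mol, +7.1 kcal/mol to +9.1 kcal/mol for four in five; this step's correction lies inside that range. For a further step of the class: its electronic barrier plus 7.6 kcal/mol, margin 1.5 kcal/mol: enough in at least four of five counted steps. Checked on this step itself: 30.3 kcal/mol from the rule, 29.9 kcal/mol from the calculation, a distance of 0.4 kcal/mol, inside the margin. With the geometries unchanged, a better level, ωB97M-V/def2-TZVP, gives this step an electronic barrier of 33.7 kcal/mol.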